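Bonds to make and break, by label, in `C#C[C:1]1([O:5]C)[O:6][CH:2]1O>>C#C[C:1](=[O:6])[CH:2](O)[O:5]C`: C2-O5 forms, C2-O6 and C1-O5 break. A carbon-oxygen bond forms, two carbon-oxygen bonds break and a carbon-oxygen single bond becomes a double bond: this step and the other members of its class, steps that start from one molecule, taken from two public data sets and computed anew, share this pattern of bonds. For the class it counts which bonds change and which of them share an atom, nothing else in the molecule; no member has more than 10 non-hydrogen atoms. The reactant is a single neutral molecule built on a three-membered ring of C1, C2 and O6, an epoxide. C1 carries no hydrogen: its four bonds go to C2, to O6, to the methoxy oxygen O5 and to the ethynyl group, a carbon-carbon triple bond with a terminal hydrogen. C2, the other ring carbon, bears a hydroxyl group and one hydrogen. O6 is the ring oxygen, bonded to C1 and C2 and to nothing else. O5 links C1 to a methyl group. The methoxy group passes from C1 to its ring neighbour C2, and O6 remains on C1 alone. C1-O6 rises to a double bond. The product is an open chain, an isomer of the reactant: C1 is a ketone carbon between the ethynyl group and C2, and C2 is a hemiacetal carbon with hydroxyl, methoxy and one hydrogen. At the saddle point the reacting atoms C1, O5, C2 and O6 form a ring of four atoms. The two barriers told here count from the minimum at the reactant end of the path; in this class one molecule passes through the saddle point; all at B3LYP-D3(BJ)/def2-SVP, geometries and harmonic frequencies too, as an ideal gas at 298.15 K and 1 atm. The Gibbs free energy of activation is the electronic barrier plus the changes in zero-point energy and thermal enthalpy, plus the entropy term, which is minus the temperature times the change in entropy. In free energy the barrier of this step reads 35.8 kcal/mol, in electronic energy 37.9 kcal/mol: they differ by the correction, -2.1 kcal/mol. One molecule keeps its translation and nearly all its rotation: the entropy term alone comes to -0.1 kcal/mol. The class is counted over 110 steps: their median correction is -2.1 kcal/mol, and four in five of them fall between -3.4 kcal/mol and -0.9 kcal/mol; the step told here lies inside that range. On a further step of the class take 2.1 kcal/mol off the electronic barrier and keep a margin of 1.3 kcal/mol: that held in at least four of five counted steps. Checked on this step itself: 35.8 kcal/mol from the rule, 35.8 kcal/mol from the calculation, a distance of 0.0 kcal/mol, inside the margin.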